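Start from the drawing. The nitrone `C=CC[N+:3](=[CH2:9])[O-:7]` has a bare methylene end at C9, an allyl group on N3 and the formally negative O7 next to the formally positive N3. The alkene `[CH2:4]=[CH:1]C(F)(F)F` carries the trifluoromethyl group on C1, and C4 is its unsubstituted methylene end. C9-C4 forms and O7-C1 forms, and the reacting atoms make a ring of five at the endo saddle point. The product `C=CCN1CC[C@@H](C(F)(F)F)O1` is a five-membered ring with the trifluoromethyl group on the carbon next to oxygen.

The forecaster reasoned that the unsubstituted nitrone carbon should make this dipole reactive. It reasoned that the trifluoromethyl group would speed the addition only mildly, since the alkene has no conjugating acceptor. It expected the endo arrangement to cost a bit extra. For the reaction energy the forecaster argued that two new sigma bonds should outweigh the two pi bonds given up, and it thought the trifluoromethyl group would change this hardly at all.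

Convention for these notes: energies are given in electronic energy at ωB97M-V/def2-TZVP//B3LYP-D3(BJ)/def2-SVP in the gas phase, unless something else is named, and a barrier is counted from the separated molecules. For the saddle point the calculation gives a barrier of 9.6 kcal/mol in electronic energy above the separated molecules at ωB97M-V/def2-TZVP//B3LYP-D3(BJ)/def2-SVP in the gas phase. On the height of the climb: the blind forecast of 13.0 kcal/mol for the barrier in electronic energy above the separated molecules at ωB97M-V/def2-TZVP//B3LYP-D3(BJ)/def2-SVP in the gas phase was 3.4 kcal/mol too high. The product side lies at a reaction energy in electronic energy between the separate, relaxed molecules of the two sides at ωB97M-V/def2-TZVP//B3LYP-D3(BJ)/def2-SVP in the gas phase that comes to -37.5 kcal/mol. The blind forecast of -26.0 kcal/mol for the reaction energy in electronic energy between the separate, relaxed molecules of the two sides at ωB97M-V/def2-TZVP//B3LYP-D3(BJ)/def2-SVP in the gas phase was 11.5 kcal/mol too high.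

Now the same saddle point in other kinds of energy. With vibrations in their ground state, going from electronic energy to electronic energy with zero-point energy at B3LYP-D3(BJ)/def2-SVP in the gas phase raises the barrier, counted from the separated molecules, by 1.6 kcal/mol. The enthalpy of activation is the enthalpy gap between the saddle point and the starting point, meaning electronic energy plus zero-point and thermal terms. Here going from electronic energy to enthalpy at B3LYP-D3(BJ)/def2-SVP in the gas phase moves the barrier, counted from the separated molecules, by 0.9 kcal/mol, which counts as about the same. The free-energy version is a barrier of 24.2 kcal/mol in free energy (harmonic, 1 atm) above the separated molecules at ωB97M-V/def2-TZVP//B3LYP-D3(BJ)/def2-SVP in the gas phase. Treating the low modes differently yields a barrier of 24.9 kcal/mol in free energy (low modes after Grimme, 1 atm) above the separated molecules at ωB97M-V/def2-TZVP//B3LYP-D3(BJ)/def2-SVP in the gas phase. Switching the standard state on top of that leaves a barrier of 23.0 kcal/mol in free energy (low modes after Grimme, 1 M) above the separated molecules at ωB97M-V/def2-TZVP//B3LYP-D3(BJ)/def2-SVP in the gas phase.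

Last, the starting point of the count. Taking the other zero, I get a barrier of 15.3 kcal/mol in electronic energy above the complex of the two partners at ωB97M-V/def2-TZVP//B3LYP-D3(BJ)/def2-SVP in the gas phase. At the geometry level, counted from the complex of the two partners the barrier in electronic energy at B3LYP-D3(BJ)/def2-SVP in the gas phase is 8.3 kcal/mol higher than counted from the separated molecules. The depth of the complex is no sharp number here: in a double-zeta basis close partners borrow each other's basis functions, and that lowers both the complex and the transition state by a few kcal/mol against the separated molecules.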